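Student: When the silyl azide meets methacrylonitrile, what happens to the bonds on the way to the ring, and how high is the climb?

Tutor: Let us begin at the reactant end, with both molecules still exactly as drawn. The azide is `C[Si](C)(C)[N:2]=[N+:1]=[N-:8]`. Its three nitrogen atoms form a chain: N2 carries the trimethylsilyl group, N1 is the middle atom with the formal positive charge, and N8 is the terminal atom with the formal negative charge. The alkene is `C[C:7](C#N)=[CH2:9]`. Here C7 carries a methyl group and the cyano group, while C9 is the plain methylene end.

Now look at the product, `C[Si](C)(C)[N:2]1[N:1]=[N:8][CH2:9][C@@:7]1(C)C#N`. It is a ring of five atoms, running N2, N1, N8, C9, C7 and back to N2. Two bonds are new. N2-C7 forms, joining the silylated nitrogen to the substituted carbon. N8-C9 forms, joining the terminal nitrogen to the methylene carbon. Inside the alkene, C7-C9 drops to a single bond. In the azide chain, N2-N1 drops to a single bond as well, while N1 and N8 remain joined by a double bond in the drawing. C7 ends up with four different neighbours: N2, C9, the methyl group and the cyano group.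

That leaves questions which the drawings cannot settle. Where on the path does the transition state lie? How far have the two new bonds come at a given point? How high is the barrier? Does the path have one stage or several?

Two conventions are needed to walk along the path. On the energies: energies are given in electronic energy at B3LYP-D3(BJ)/def2-SVP in the gas phase, unless something else is named, and a barrier is counted from the complex of the two partners. On the bonds: by bond order is meant the Wiberg bond order in the IAO basis, by charge the IAO charge.

Take a point on the climbing side, and look at the two gaps between the azide ends and the alkene carbons. The calculation finds that at 23% of the stretch of the path in which the bonds change the electronic energy at B3LYP-D3(BJ)/def2-SVP in the gas phase is 17.3 kcal/mol above the complex of the two partners, with N2-C7 at 2.37 Å (bond order 0.12), N8-C9 at 2.26 Å (0.18).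

Where is the top? According to the computed path, the transition state lies at 48% of the stretch of the path in which the bonds change, and there the reacting atoms form a ring of five atoms. As a description of that place, judged by how far the bond changes have come, the transition state is central.

You asked about the individual bonds too. Each one has its own marker on the path. For the bond at the substituted carbon, N2-C7 is half changed at 61% of the stretch of the path in which the bonds change. For the bond at the methylene end, N8-C9 is half changed at 50% of that stretch.

Next, go past the top and look at the same two distances again, together with the energy. On that side, at 73% of the stretch of the path in which the bonds change the electronic energy at B3LYP-D3(BJ)/def2-SVP in the gas phase is 15.0 kcal/mol above the complex of the two partners, with N2-C7 at 1.94 Å (bond order 0.61), N8-C9 at 1.68 Å (0.82).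

Is there any resting place between the two ends? In the calculation, the path runs in one stage.

Finally, the height of the climb itself. The path's own top corresponds to a barrier in electronic energy above the complex of the two partners at B3LYP-D3(BJ)/def2-SVP in the gas phase that comes to 23.3 kcal/mol. A second treatment of the same geometries yields a barrier in electronic energy above the complex of the two partners at ωB97M-V/def2-TZVP//B3LYP-D3(BJ)/def2-SVP in the gas phase that comes to 27.0 kcal/mol.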